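`N#CC/[CH:7]=[S+:3]/[O-:5].CC(C)(C)[C:6]#[CH:4]>>CC(C)(C)[C:6]1=[CH:4][O:5][S:3][C@@H:7]1CC#N`

`N#CC/[CH:7]=[S+:3]/[O-:5].FC(F)(F)[C:6]#[CH:4]>>N#CC[C@@H:7]1[S:3][O:5][CH:4]=[C:6]1C(F)(F)F`

The pair shown is made of two reactions of a single class: from left to right as drawn, a 1,3-dipolar cycloaddition of a sulfine (a thiocarbonyl oxide) to an alkyne each time.

Same in both the tert-butyl member and the trifluoromethyl member: the left-hand side holds the sulfine, where C7 carries a cyanomethyl group and is double-bonded to S3, and S3 is bonded to O5, with a formal plus on S3 and a formal minus on O5. Beside it on the left stands a terminal alkyne, C4 triple-bonded to C6, with a hydrogen on C4. The right-hand side of each member is one molecule with no formal charges: a five-membered ring running C7, S3, O5, C4, C6 and back to C7. Two bonds are new on the right: C7-C6 and O5-C4. No bond is gone outright. C7-S3 drops to a single bond. C6-C4 is triple on the left and double on the right. The one group changed is the group on C6: tert-butyl in the tert-butyl member, trifluoromethyl in the trifluoromethyl member. On the left it sits on the alkyne carbon C6, directly on an atom whose bonds change. On the right it sits on that same atom, now the ring carbon that carries the new C7-C6 bond and the double bond to C4.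

For both members the reaction energy is taken between the separate, relaxed molecules of the two sides, right-hand side less left-hand side; lower means more negative or less positive, and a lower member is named only where the two differ by more than 1.0 kcal/mol; the four reaction energies are electronic energies, computed for the gas phase; the structures of reactants and products were optimised once, at B3LYP-D3(BJ)/def2-SVP, and both levels use them.

The tert-butyl member has a reaction energy of -65.4 kcal/mol at B3LYP-D3(BJ)/def2-SVP, the trifluoromethyl member one of -76.5 kcal/mol; the two differ by 11.1 kcal/mol, with the trifluoromethyl member the lower.

For the reaction energy at ωB97M-V/def2-TZVP the calculation returns -52.5 kcal/mol for the tert-butyl member and -62.8 kcal/mol for the trifluoromethyl member: a difference of 10.3 kcal/mol, and the trifluoromethyl member lies lower.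

On paper, the trifluoromethyl member's reaction forwards and the tert-butyl member's backwards add up to an exchange, whose energy is the trifluoromethyl member's reaction energy less the tert-butyl member's.

Between B3LYP-D3(BJ)/def2-SVP and ωB97M-V/def2-TZVP the shifts in reaction energy are +12.9 kcal/mol for the tert-butyl member, +13.7 kcal/mol for the trifluoromethyl member: the difference goes from -11.1 kcal/mol to -10.3 kcal/mol, a change of 0.8 kcal/mol.

Within the class (566 counted pairs from 461 reactions), the median sizes are 11.6 kcal/mol for the shift of a reaction energy and 0.6 kcal/mol for the change of a difference; in eight pairs out of ten the change stays at 1.8 kcal/mol or less; of 435 pairs with a lower member at B3LYP-D3(BJ)/def2-SVP, that member is still the lower at ωB97M-V/def2-TZVP in 374, the other one in none, and the call is too close in 61; that count includes this pair.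

For a pair of the class that was not counted, the difference at ωB97M-V/def2-TZVP can be put equal to the one at B3LYP-D3(BJ)/def2-SVP, a rule that is off by 1.8 kcal/mol or less eight times out of ten; of the 435 ranked pairs the ranking survives in 374; one reaction energy alone shifts by 11.6 kcal/mol in the median, at least double the 0.6 kcal/mol of a difference; the counts compare one setting with the other and give no verdict on either level.

This pair's own difference changes by 0.8 kcal/mol between the two settings, within the rule's 1.8 kcal/mol; at B3LYP-D3(BJ)/def2-SVP as at ωB97M-V/def2-TZVP, the lower reaction energy belongs to the trifluoromethyl member.

How often such an estimate holds was counted on some computed cases of the class; for further cases it may hold less often.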